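Which groups sit on the atoms that react here? The step as drawn is `N#CC[C:4]1=[CH:2][C:7](=O)[C@@H:3]1Cl>>N#CC/[C:4]([CH:2]=[C:7]=O)=[CH:3]\Cl`. The step drawn here, read from left to right, is an electrocyclic ring opening of a cyclobutenone to a vinylketene.

What does each ring atom carry? The ring of the reactant has four atoms: C4, C2, C7 and C3. C3 carries a chlorine atom and one hydrogen, and its configuration is drawn as defined. C4 carries a cyanomethyl group, a methylene joined to a cyano group. C2 carries one hydrogen. C7 is the carbonyl carbon and carries the oxygen. The ring double bond joins C4 and C2. The chlorine-bearing carbon C3 is bonded directly to the carbonyl carbon C7 on one side and to the cyanomethyl-bearing carbon C4 on the other.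

Which bond breaks? C7-C3 breaks: this is the ring bond between the carbonyl carbon and the chlorine-bearing carbon. It is the one bond that is lost, and no bond forms between atoms that were unbonded in the reactant.

What becomes of the bonds that remain? C2-C4 drops to a single bond. C7-C2 rises to a double bond, and C4-C3 rises to a double bond.

What is new in the product? The ring is gone, and `N#CC/[C:4]([CH:2]=[C:7]=O)=[CH:3]\Cl` is an open chain. C7 now bears two double bonds, one to the oxygen and one to C2. C3 now bears its chlorine and hydrogen on a double bond to C4, and as drawn the chlorine and the cyanomethyl group stand on the same side of that double bond.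

Barriers from the reactant at its lowest located minimum, in electronic energy, in the gas phase, on geometries optimised at B3LYP-D3(BJ)/def2-SVP. This step's barrier is 24.4 kcal/mol at B3LYP/def2-SVP and 23.8 kcal/mol at B3LYP-D3(BJ)/def2-SVP: it moves by -0.6 kcal/mol. Over 578 steps of the class, computed alike, that change has a median of -0.5 kcal/mol; its middle eight tenths run from -1.3 kcal/mol to +0.1 kcal/mol: this step lies inside that span. Between B3LYP/def2-SVP and B3LYP-D3(BJ)/def2-SVP the class's median move is small, -0.5 kcal/mol: on a next step of this class computed alike it is the allowance that counts: 0.8 kcal/mol around the barrier at B3LYP/def2-SVP with the median added, as in eight of ten or more of these steps. Tried on this step: 23.9 kcal/mol expected, 23.8 kcal/mol found at B3LYP-D3(BJ)/def2-SVP: off by 0.1 kcal/mol, inside the allowance.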